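`C=C[N:8]=[N+:4]=[N-:9].FC(F)(F)C[C:6]#[CH:2]>>C=C[n:8]1[n:4][n:9][cH:2][c:6]1CC(F)(F)F`

`C=C[N:8]=[N+:4]=[N-:9].C1COC(C[C:6]#[CH:2])O1>>C=C[n:8]1[n:4][n:9][cH:2][c:6]1CC1OCCO1`

Read from left to right, both reactions drawn here are of one class: each is a 1,3-dipolar cycloaddition of an azide to an alkyne.

One change separates the two drawings: the trifluoromethyl member carries a trifluoromethyl group on the alkyne's side chain, and the 1,3-dioxolan-2-yl member carries a 1,3-dioxolan-2-yl group in that spot. Trifluoromethyl is one carbon with three fluorines. The 1,3-dioxolan-2-yl group is a five-membered ring of three carbons and two oxygens, attached through the carbon between the oxygens. In both members the group hangs on a methylene carbon, and that methylene is bonded to C6. So the group sits on no reacting atom but on a neighbour of one: the methylene lies between it and C6.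

The azide is the same in both, vinyl azide: a chain N8, N4, N9, with the vinyl group on N8, a formal plus charge on N4 and a formal minus charge on N9. The alkyne is terminal: C6 has the side chain, C2 a hydrogen. As drawn, no bond breaks in either member, and two new bonds form: N8-C6 and N9-C2. Each product is a triazole, a five-membered ring running N8, N4, N9, C2, C6, with the vinyl group on N8 and the side chain on C6.

For either member a barrier is the height above the separated molecules; the numbers compared are electronic energies at B3LYP-D3(BJ)/def2-SVP; at 1.0 kcal/mol or less a gap counts as too close to call; one set of geometries, from the gas phase, serves both media.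

In the gas phase the barrier is 13.9 kcal/mol for the trifluoromethyl member and 11.5 kcal/mol for the 1,3-dioxolan-2-yl member: the 1,3-dioxolan-2-yl member has the lower barrier, by 2.4 kcal/mol.

In a conductor-like polarizable continuum model of toluene, the trifluoromethyl member has a barrier of 14.8 kcal/mol and the 1,3-dioxolan-2-yl member one of 13.0 kcal/mol: the two lie 1.8 kcal/mol apart, and the 1,3-dioxolan-2-yl member has the lower barrier.

The trifluoromethyl member's barrier moves by +0.9 kcal/mol from the gas phase to the conductor-like model of toluene, the 1,3-dioxolan-2-yl member's by +1.5 kcal/mol; the gap, the 1,3-dioxolan-2-yl member's barrier less the trifluoromethyl member's, goes from -2.4 kcal/mol to -1.8 kcal/mol: a move of 0.6 kcal/mol.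

For the 420 pairs counted in this class, which 327 reactions make up, the median size of a barrier's move is 1.2 kcal/mol, that of a gap's move 0.2 kcal/mol; 0.5 kcal/mol or less is the move of eight gaps in ten; the order that is called in the gas phase, in 226 pairs, stands in the conductor-like model of toluene in 201, is turned round in none and is too close to call in 25; the count takes in this pair too.

For a further pair of this class, the estimate of the gap in the conductor-like model of toluene is the gap in the gas phase, to within 0.5 kcal/mol in eight cases of ten; a barrier by itself moves by 1.2 kcal/mol in the median, at least twice as far as a gap (0.2 kcal/mol); the 0.5 kcal/mol comes from the spread of the gaps' moves and says nothing of the error of the continuum model.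

This pair's gap moves by 0.6 kcal/mol, beyond the allowance of 0.5 kcal/mol; and the order stands: the lower barrier is the 1,3-dioxolan-2-yl member's in the gas phase and in the conductor-like model of toluene.

How often such an estimate holds was counted on some computed cases of the class; for further cases it may hold less often.

With the geometries unchanged, a better level, ωB97M-V/def2-TZVP, gives gas-phase barriers of 20.2 kcal/mol for the trifluoromethyl member and 19.1 kcal/mol for the 1,3-dioxolan-2-yl member. In toluene, by the same solvent shifts as above, they become 21.1 kcal/mol for the trifluoromethyl member and 20.6 kcal/mol for the 1,3-dioxolan-2-yl member, so there the two barriers are too close to rank.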